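Let us put on the board what the forecaster could see, and what not. It had the two drawn structures, the list of bonds that change, the boat shape of the six reacting atoms, the level and the medium. It had no energy, no length and no bond order from the calculation.

The reactant is `C/[CH:9]=[CH:4]/[CH2:1][O:3]/[CH:7]=[CH:6]\F` and the product is `C[C@H:9]([CH:4]=[CH2:1])[C@H:6](F)[CH:7]=[O:3]`. We read the step off the drawing. O3 links the methylene carbon C1 to the vinyl carbon C7. C6 carries the fluorine, C9 carries the methyl group. C6-C9 forms, O3-C1 breaks. C7-O3 rises to a double bond, and C1-C4 rises to a double bond. C6-C7 drops to a single bond, and C4-C9 drops to a single bond. O3 ends as the oxygen of an aldehyde on C7, and C1 ends as a terminal methylene.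

Now the forecaster's line of thought. The forecaster reasoned that the six atoms would pass through one cyclic array, and it expected no charged intermediate on the way. The forecaster reasoned that both substituents would matter at the two carbons that must join. The methyl group was expected to hamper the approach of C6 slightly, and the forecaster thought that this would not change the character of the step. The forecaster argued that the fluorine would pull electron density out of the enol ether double bond, and it expected the oxygen-carbon bond to be stretched somewhat while the new carbon-carbon bond would still be long. For the boat, the forecaster reasoned that the two partial double-bond fragments would eclipse each other, and it expected methyl and fluorine to come close. The boat barrier should then lie above what a chair would cost, in the forecaster's view. The forecaster thought that the forming and the breaking bond would each be roughly midway, so it guessed a central transition state.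

We turn to the optimised saddle point, and we take the geometry before anything else. It shows a single imaginary frequency of 390i cm-1. In the new carbon-carbon contact we find C6-C9 measuring 2.41 Å at the transition state, against C6-C9 measuring 1.54 Å at the product end of the path. The blind forecast of 2.25 Å for C6-C9 at the transition state was 0.16 Å too short. For the bond to oxygen the calculation has O3-C1 measuring 1.44 Å at the reactant end of the path and then O3-C1 measuring 2.07 Å at the transition state. On that distance, the forecast of 1.95 Å for O3-C1 was 0.12 Å too short, which counts as a hit.

How far have the two bonds come? A word on terms: by bond order is meant the Wiberg bond order in the IAO basis, by charge the IAO charge, at B3LYP-D3(BJ)/def2-SVP. The saddle point carries a C6-C9 bond order of 0.28 at the transition state and an O3-C1 bond order of 0.32. Counted as progress, C6-C9 has made 28% of its change in bond order, and O3-C1 has made 65% of its change in bond order. Against the forecaster's guess that each would be roughly midway, the forming bond falls short of midway and the breaking bond is past it. On average the two forming and breaking bonds stand at 47% of their change in bond order. Where the saddle point lies on the path is the next question: the blind forecast that the transition state would be central holds: this is a central transition state.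

The four bonds of the frame come next. Around the ring we read a C7-O3 bond order of 1.46 at the transition state, a C1-C4 bond order of 1.48 and a C6-C7 bond order of 1.44. The remaining one shows a C4-C9 bond order of 1.46.

What remains is the height, and for that we need a convention: energies are given in free energy (low modes after Grimme, 1 M) at ωB97M-V/def2-TZVP//B3LYP-D3(BJ)/def2-SVP in the gas phase, unless something else is named, and a barrier is counted from the minimum at the reactant end of the path. Across the whole step the computed result is a reaction energy of -16.7 kcal/mol in free energy (low modes after Grimme, 1 M) between the minima at the two ends of the path at ωB97M-V/def2-TZVP//B3LYP-D3(BJ)/def2-SVP in the gas phase. The climb to the boat comes out as a barrier of 32.5 kcal/mol in free energy (low modes after Grimme, 1 M) above the minimum at the reactant end of the path at ωB97M-V/def2-TZVP//B3LYP-D3(BJ)/def2-SVP in the gas phase. The blind forecast of 34.0 kcal/mol for the barrier in free energy (low modes after Grimme, 1 M) above the minimum at the reactant end of the path at ωB97M-V/def2-TZVP//B3LYP-D3(BJ)/def2-SVP in the gas phase was 1.5 kcal/mol too high, which counts as a hit.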